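The forecaster saw the structures of this step, the bonds that change, the level and the medium, and it saw no number of the calculation. The step as drawn is `N#CC/[CH:2]=[CH:8]/[CH:5]=[CH:9]/COC[CH:1]=[CH2:6]>>N#CC[C@H:2]1[CH2:6][C@H:1]2COC[C@H:9]2[CH:5]=[CH:8]1`.

The step drawn here, read from left to right, is an intramolecular Diels-Alder reaction.

What do the structures themselves offer? The diene runs from C2 through C8 and C5 to C9, and a cyanomethyl group stands on C2. The dienophile is the terminal vinyl group, with its double bond between C1 and C6. A methylene, an ether oxygen and a second methylene link C9 to C1. Two new bonds form, C9-C1 and C2-C6. C5-C8 rises to a double bond, while C9-C5, C8-C2 and C1-C6 each drop to a single bond. The drawn product has a five-membered ring holding the ether oxygen, fused to a six-membered carbon ring.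

What would somebody with only these structures predict for the barrier? The forecaster judged that neither partner would be strongly polarised. It reasoned that the cyano group stood one carbon removed from the diene and would only mildly affect it. The forecaster thought the tether would pay part of the entropic cost in advance and hold the reacting ends near each other. The barrier should then stay in the range of thermal cycloadditions of unactivated partners. The forecaster inferred a single figure for the barrier from these points.

And the two forming bonds? The forecaster reasoned that the tether would pull C9-C1 together inside the small ring, and that this bond should be the shorter one. It expected the distal bond C2-C6 to be the longer one. The forecaster pictured both partial bonds near the midpoint between contact and a full single bond, and it expected a central transition state.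

How high is the barrier? Unless the sentence names something else, read every energy as enthalpy at ωB97X-D/def2-TZVP on geometries from B3LYP-D3(BJ)/def2-SVP in the gas phase and every barrier as measured from the reactant at its lowest located minimum. In the calculation, on the geometries optimised at B3LYP-D3(BJ)/def2-SVP, the saddle point's and those of the minima on both sides, the barrier in enthalpy above the reactant at its lowest located minimum in the gas phase comes to 19.9 kcal/mol at B3LYP-D3(BJ)/def2-SVP, 26.6 kcal/mol at B3LYP/6-31G(d), 19.5 kcal/mol at B3LYP-D3(BJ)/6-31G(d), 24.0 kcal/mol at M06-2X/def2-TZVP and 25.5 kcal/mol at ωB97X-D/def2-TZVP. The blind forecast of 26.0 kcal/mol for the barrier in enthalpy above the reactant at its lowest located minimum at ωB97X-D/def2-TZVP//B3LYP-D3(BJ)/def2-SVP in the gas phase lies 0.5 kcal/mol over the calculated value and counts as a hit. Over the whole step the calculation gives a reaction energy of -37.8 kcal/mol at ωB97X-D/def2-TZVP//B3LYP-D3(BJ)/def2-SVP in the gas phase, in enthalpy, between the reactant and the product, each at its lowest located minimum.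

What does the saddle point look like? The ring fusion there is cis, and along the path the bonds change in one stage. The optimised structure has C9-C1 at 2.28 Å at the transition state, against C9-C1 at 1.54 Å at the product end of the path. The blind forecast of 2.15 Å for C9-C1 at the transition state is 0.13 Å shorter than the calculated value and counts as a hit. The second forming bond appears with C2-C6 at 2.23 Å, against C2-C6 at 1.53 Å at the product end of the path. The blind forecast of 2.35 Å for C2-C6 at the transition state is 0.12 Å longer than the calculated value and counts as a hit. Side by side, C2-C6 at the transition state, 2.23 Å, is shorter than C9-C1, 2.28 Å.

What motion carries the structure over the saddle point? The computed structure has a single imaginary frequency of 480i cm-1. C9-C1 makes up 45% of the stretching of the two forming bonds in the imaginary mode, and C2-C6 makes up 55% of the stretching of the two forming bonds in the imaginary mode.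

How far have the bonds come? The bond orders are of Wiberg's kind, in the IAO basis and the charges are IAO charges, at B3LYP-D3(BJ)/def2-SVP. The forming pair appears with C9-C1 with a bond order of 0.32 at the transition state and C2-C6 with a bond order of 0.37. Along the diene chain the calculation finds C5-C8 with a bond order of 1.38, C9-C5 with a bond order of 1.50 and C8-C2 with a bond order of 1.47. The vinyl group shows C1-C6 with a bond order of 1.53. C9-C1 has made 32% of its change in bond order, and C2-C6 has made 37% of its change in bond order. The two forming bonds have made 34% of their change in bond order on average.

The place of the saddle point along the path: the blind forecast that the transition state would be central does not hold: this is an early transition state.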